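`FC(F)(F)/C=[C:1](/[NH2+:8]c1ccc(Cl)cc1)[O-:4].[OH2:3]`

Take out your pencils and look at four bonds. H8-O3 and O4-H3 have to form, H8-N8 and O3-H3 have to break. The reaction as drawn is `FC(F)(F)/C=[C:1](/[NH2+:8]c1ccc(Cl)cc1)[O-:4].[OH2:3]>>FC(F)(F)/C=[C:1](/[NH:8]c1ccc(Cl)cc1)[OH:4].[OH2:3]`. The step drawn here, read from left to right, is a proton transfer step of an addition of a nitrogen nucleophile to a heterocumulene (the proton moves in the zwitterion over one relay molecule).

Now read the left side with me. N8 carries a formal positive charge, and you find on it H8, C1 and a benzene ring with a chlorine opposite N8. C1 carries O4, which has a formal negative charge, and a double bond to a carbon that bears the trifluoromethyl group. That whole molecule is `[O-]/C(=C\C(F)(F)F)[NH2+]c1ccc(Cl)cc1`. Beside it stands one water molecule, `[OH2:3]`, made of O3, H3 and a further hydrogen.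

Now the right side. In `[OH:4]/[C:1](=C\C(F)(F)F)[NH:8]c1ccc(Cl)cc1` H8 is gone from N8, the former H3 stands on O4, and neither N8 nor O4 bears a formal charge. The water on that side, `[OH2:3]`, holds O3 and H8. So you have two hydrogens to follow, H8 from N8 to O3 and H3 from O3 to O4, and the water molecule comes out as water again.

You have the structures; now you want the path. Two conventions for the rest of the case. Energies are given in electronic energy at B3LYP-D3(BJ)/ma-def2-SVP (with p functions on hydrogen) in a conductor-like polarizable continuum model of water, unless something else is named, and a barrier is counted from the complex of the two partners; the geometries were optimised in that medium too. By bond order is meant the Wiberg bond order in the IAO basis, by charge the IAO charge.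

Put your eye on H8 and H3 and on the atoms around them, N8, O3 and O4. 1% into the stretch of the path in which the bonds change, the electronic energy at B3LYP-D3(BJ)/ma-def2-SVP (with p functions on hydrogen) in a conductor-like polarizable continuum model of water stands at 0.9 kcal/mol above the complex of the two partners; H8-O3 is 1.70 Å long (bond order 0.13), O4-H3 is 1.75 Å long (0.11), H8-N8 is 1.06 Å long (0.74), O3-H3 is 0.99 Å long (0.75). Write those four distances down.

Where does the transition state lie? The transition state comes at 46% of the stretch of the path in which the bonds change, and judged by how far the bond changes have come, the transition state is central.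

How high is the energy at that point? The calculation gives a 9.2 kcal/mol barrier in electronic energy above the complex of the two partners at B3LYP-D3(BJ)/ma-def2-SVP (with p functions on hydrogen) in a conductor-like polarizable continuum model of water. Beside it stands a 10.8 kcal/mol barrier in electronic energy above the complex of the two partners at ωB97M-V/def2-TZVP//B3LYP-D3(BJ)/ma-def2-SVP (with p functions on hydrogen) in a conductor-like polarizable continuum model of water.

Now to the hydrogens themselves. Do O4-H3 and O3-H3 change together or one after the other? Along the path O4-H3 and O3-H3 change together. And the pair at H8: how do H8-O3 and H8-N8 compare at the transition state? H8-O3 and H8-N8 are about equally far along at the transition state. What about H8-N8 against O4-H3 at that same point? H8-N8 is further along than O4-H3 at the transition state.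

Take H8 and H3 again, with N8, O3 and O4 around them, and read the same four bonds at the transition state. 46% into the stretch of the path in which the bonds change, the electronic energy at B3LYP-D3(BJ)/ma-def2-SVP (with p functions on hydrogen) in a conductor-like polarizable continuum model of water stands at 9.2 kcal/mol above the complex of the two partners; H8-O3 is 1.15 Å long (bond order 0.50), O4-H3 is 1.39 Å long (0.30), H8-N8 is 1.39 Å long (0.37), O3-H3 is 1.09 Å long (0.57). The point at 46% of that stretch is not the path's end: its energy stands 18.1 kcal/mol above the minimum at the product end of the path. This step has a reaction energy of -8.9 kcal/mol in electronic energy between the minima at the two ends of the path at B3LYP-D3(BJ)/ma-def2-SVP (with p functions on hydrogen) in a conductor-like polarizable continuum model of water.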